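`C[C:5]1(C)[O:7][CH:1]=[C:2]1c1c(F)c(F)c(F)c(F)c1F>>C[C:5](C)=[C:2](c1c(F)c(F)c(F)c(F)c1F)[CH:1]=[O:7]`

`CCC(=O)[C:2]1=[CH:1][O:7][C:5]1(C)C>>CCC(=O)[C:2]([CH:1]=[O:7])=[C:5](C)C`

As drawn, from left to right, either reaction is a four-electron ring opening of a 2H-oxete.

The pentafluorophenyl member and the propanoyl member differ in one group, the substituent on C2; the rest of the two drawings is the same. Each reactant is a four-membered ring of three carbons and one oxygen, with one double bond in the ring. Going round that ring, O7 is bonded to C1, which carries one hydrogen; C1 is double-bonded to C2; C2 is bonded to C5; and C5, which carries two methyl groups, closes the ring back to O7. In the pentafluorophenyl member the substituent is attached through a carbon of a benzene ring whose five other positions all carry fluorine. In the propanoyl member it is attached through a carbonyl carbon that bears an ethyl chain. In both reactions O7-C5 breaks, and no bond forms between atoms that were unconnected. C1-C2 drops to a single bond, while O7-C1 and C2-C5 each rise to a double bond. C2 is neither end of O7-C5: it is bonded to C5, one end of that bond, and is itself an end of C1-C2 and of C2-C5. Each product is an open-chain aldehyde, with O7 as the carbonyl oxygen on C1 and a tetrasubstituted alkene between C2 and C5.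

The geometries come from B3LYP-D3(BJ)/def2-SVP for both levels; a barrier means, for both members, the height above the reactant at its lowest located minimum; the kind of energy and the medium stay the same throughout: electronic energy, in the gas phase; two barriers that lie 1.0 kcal/mol or less apart count as too close to call.

The pentafluorophenyl member's barrier stands at 23.9 kcal/mol and the propanoyl member's at 19.7 kcal/mol at B3LYP-D3(BJ)/def2-SVP; between the two lies a gap of 4.2 kcal/mol, the propanoyl member being the lower.

The barriers at ωB97M-V/def2-TZVP are 27.4 kcal/mol for the pentafluorophenyl member and 23.5 kcal/mol for the propanoyl member, a gap of 3.9 kcal/mol with the propanoyl member as the lower.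

The change from B3LYP-D3(BJ)/def2-SVP to ωB97M-V/def2-TZVP moves the pentafluorophenyl member's barrier by +3.5 kcal/mol and the propanoyl member's by +3.8 kcal/mol: the gap (the propanoyl member's barrier less the pentafluorophenyl member's) goes from -4.2 kcal/mol to -3.9 kcal/mol and so moves by 0.3 kcal/mol.

With 368 pairs of 264 reactions of this class counted, a single barrier moves by a median of 3.5 kcal/mol, the gap of a pair by a median of 0.3 kcal/mol, signs left aside; eight of ten gaps stay within 1.5 kcal/mol; 296 of the pairs have a gap that is called at B3LYP-D3(BJ)/def2-SVP: at ωB97M-V/def2-TZVP the order is kept in 279 of these, turned round in none and too close to call in 17; this pair is among those counted.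

If a further pair of this class is in question, what the gap is at B3LYP-D3(BJ)/def2-SVP serves as the estimate at ωB97M-V/def2-TZVP, and eight of ten stay within 1.5 kcal/mol of that; the barriers themselves move at least twice as far: 3.5 kcal/mol in the median against 0.3 kcal/mol; what is counted is what the change of level does to a pair's gap, not the error of either level.

Worked on this pair: a move of 0.3 kcal/mol, within the allowance of 1.5 kcal/mol; the pair's order holds: the propanoyl member has the lower barrier at B3LYP-D3(BJ)/def2-SVP and at ωB97M-V/def2-TZVP.

How often such an estimate holds was counted on some computed cases of the class; for further cases it may hold less often.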